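In `C/[C:7]([C:6]#N)=[C:5](\N)[N:4](C)C>>C[N:4](C)[C:6]#N.C[C:7]#[C:5]N`, C5 carries an amino group and the dimethylamino group through N4, and C7, at the other end of the double bond, carries a methyl group and the cyano group through C6. A carbon-nitrogen bond forms, a carbon-carbon bond breaks, a carbon-nitrogen bond breaks and a carbon-carbon double bond becomes a triple bond: this step and the other members of its class, steps that start from one molecule, taken from a public data set and computed anew, share this pattern of bonds. The sorting looks at the changing bonds and at which of them share an atom, at nothing beyond in the molecule; the members hold up to 10 non-hydrogen atoms.

The reactant `C/[C:7]([C:6]#N)=[C:5](\N)[N:4](C)C` is a single open-chain molecule with four groups on one double bond. N4 and C6 share no bond as drawn; the path between them runs through C5 and C7. N4 carries two methyl groups and no hydrogen, and the amino nitrogen on C5 carries two hydrogens. C6 holds a triple bond to its nitrogen. Reading the two sides of the reaction against each other, N4-C6 forms, C7-C6 breaks and N4-C5 breaks. C5-C7 becomes a triple bond. At the saddle point N4, C5, C7 and C6 make up a ring of four atoms. The products are two molecules. In `CN(C)C#N` the dimethylamino nitrogen sits on the cyano carbon; in `C[C:7]#[C:5]N` C5 bears the amino group and C7 the methyl group, one on each end of the triple bond.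

In this class one molecule passes through the saddle point; its barriers here are measured from the minimum at the reactant end of the path, at B3LYP-D3(BJ)/def2-SVP, on that level's own geometries and harmonic frequencies, the gas ideal at 1 atm, 298.15 K. The Gibbs free energy of activation is the electronic barrier plus the changes in zero-point energy and thermal enthalpy, plus the entropy term, which is minus the temperature times the change in entropy. This step's barrier goes from 87.6 kcal/mol in electronic energy to 83.0 kcal/mol in free energy: by -4.6 kcal/mol. One molecule keeps its translation and nearly all its rotation: the entropy term alone comes to -1.5 kcal/mol. Counted over 50 of the class's steps, the correction has a median of -2.6 kcal/mol; the middle four fifths reach from -4.0 kcal/mol to -1.3 kcal/mol; the step told here lies under that range. With only the electronic barrier of a further step in hand: take off 2.6 kcal/mol, keep 1.4 kcal/mol as margin; at least four of five counted steps lay inside. For this step the median correction gives 85.0 kcal/mol, the computed barrier 83.0 kcal/mol: a gap of 2.0 kcal/mol, outside the margin.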